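`CCC(=O)[C:5]1=[C:6](C)[CH2:9][S:3](=O)(=O)[CH2:2]1>>CCC(=O)[C:5]([C:6](C)=[CH2:9])=[CH2:2].O=[S:3]=O`

`COC(=O)[C:5]1=[C:6](C)[CH2:9][S:3](=O)(=O)[CH2:2]1>>COC(=O)[C:5]([C:6](C)=[CH2:9])=[CH2:2].O=[S:3]=O`

The two reactions shown share their class: either one, taken from left to right as drawn, is a cheletropic loss of sulfur dioxide from a 3-sulfolene to a diene.

One group is changed between the two structures: the propanoyl member carries a propanoyl group on C5, and the methoxycarbonyl member carries a methoxycarbonyl group on that same carbon. On the left-hand side of each reaction stands one molecule, built around a five-membered ring. S3 bears two oxygens and is bonded to C2 and to C9 in that ring, C5 and C6 are joined by the ring's double bond, and C6 bears a methyl group. On the right-hand side stand two molecules: an open-chain diene and sulfur dioxide, which holds S3. In both reactions C9-S3 and C2-S3 are gone. C5-C2 rises to a double bond, C9-C6 rises to a double bond, and C6-C5 drops to a single bond. The changed group is bonded directly to C5 on both sides, an atom whose bonds change. On the left-hand side C5 is a ring carbon of the double bond; on the right-hand side it is an inner carbon of the diene, with C2 as a methylene end beside it. Along the ring, C2 stands between C5 and S3.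

Right-hand side less left-hand side, taken between the separate, relaxed molecules of the two sides: that is either member's reaction energy; two reaction energies within 1.0 kcal/mol of each other are too close to call; otherwise the more negative one is named as the lower; structures are not part of the comparison: reactants and products are those optimised at B3LYP-D3(BJ)/def2-SVP for both levels; neither the kind of energy nor the medium changes: each number is an electronic reaction energy in the gas phase.

At M06-2X/def2-TZVP, 19.5 kcal/mol is computed as the reaction energy of the propanoyl member, 20.8 kcal/mol as that of the methoxycarbonyl member: the propanoyl member is lower in reaction energy by 1.3 kcal/mol.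

The propanoyl member has a reaction energy of 20.0 kcal/mol at ωB97M-V/def2-TZVP, the methoxycarbonyl member one of 21.9 kcal/mol: the propanoyl member is lower in reaction energy by 1.9 kcal/mol.

Run the methoxycarbonyl member's reaction forwards and the propanoyl member's backwards, on paper: the energy of that exchange is the methoxycarbonyl member's reaction energy less the propanoyl member's.

The step from M06-2X/def2-TZVP to ωB97M-V/def2-TZVP changes the reaction energy of the propanoyl member by +0.5 kcal/mol and that of the methoxycarbonyl member by +1.1 kcal/mol; that takes the difference from +1.3 kcal/mol to +1.9 kcal/mol: a change of 0.6 kcal/mol.

In this class, where 438 pairs of 294 reactions are counted, 0.2 kcal/mol is the median size of a difference's change, 0.9 kcal/mol that of a reaction energy's shift; in eight pairs out of ten the change is 0.5 kcal/mol or less; 333 pairs can be ranked at M06-2X/def2-TZVP, and at ωB97M-V/def2-TZVP the ranking is unchanged in 314, reversed in none and lost, as too close, in 19; the pairs counted for the class include this pair.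

For one more pair from the class, the difference at M06-2X/def2-TZVP is kept as the estimate at ωB97M-V/def2-TZVP, with 0.5 kcal/mol either way covering eight cases out of ten; the ranking is kept in 314 of 333 ranked pairs; one reaction energy alone shifts by 0.9 kcal/mol in the median, at least double the 0.2 kcal/mol of a difference; the counts compare one setting with the other and give no verdict on either level.

In this pair the difference changes by 0.6 kcal/mol, outside the rule's 0.5 kcal/mol; the ranking is the same both times: the propanoyl member lies lower at M06-2X/def2-TZVP and at ωB97M-V/def2-TZVP.

How often such an estimate holds was counted on some computed cases of the class; for further cases it may hold less often.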